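`C/[C:7](=[S+]/[C-:8](c1ccco1)c1ccco1)[CH3:9]`

A: Start at C8: it bears two furyl rings and a formal negative charge. Sulfur, with a formal positive charge, links it to C7 through a drawn double bond. C7 bears a methyl group and the carbon C9, itself a methyl carbon, and H9 sits on C9.

B: Then write out the whole step.

A: The drawn step is `C/[C:7](=[S+]/[C-:8](c1ccco1)c1ccco1)[CH3:9]>>C[C:7](S[CH:8](c1ccco1)c1ccco1)=[CH2:9]`.

A: The step drawn here, read from left to right, is a 1,4-shift of a hydrogen in a thiocarbonyl ylide, from an alkyl group on one ylide carbon to the other ylide carbon, giving a vinyl sulfide.

B: Which bonds change?

A: H9-C8 forms and H9-C9 breaks, C9-C7 rises to a double bond, and the bond between C7 and sulfur drops to a single bond. In the product the sulfur carries no charge, and C8 holds the former H9, sulfur and the two furyl rings.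

B: What would one expect for the energy released, from the structures alone?

A: The forecaster reasoned that a charge-separated ylide with a weak carbon-sulfur pi bond would release a great deal of energy on collapsing to a neutral vinyl sulfide. It expected the furyl rings to delocalise the negative charge on C8 and tame that release somewhat, yet the step should stay strongly downhill.

B: And the climb to the saddle point?

A: The forecaster reasoned that it would come from the geometric demand of moving a hydrogen across C9, C7, sulfur and C8, and that the limited basicity of the furyl-stabilised carbon would add to it. It thought the flexible sulfur should ease that arrangement. It expected the cationic sulfur centre to acidify the methyl hydrogens and help.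

B: What does the calculation say?

A: Barriers are counted from the reactant at its lowest located minimum; unless something else is named they are given in electronic energy, in the gas phase, at ωB97M-V/def2-TZVP//B3LYP-D3(BJ)/def2-SVP. On that count the saddle point has a barrier in electronic energy above the reactant at its lowest located minimum at ωB97M-V/def2-TZVP//B3LYP-D3(BJ)/def2-SVP in the gas phase that comes to 17.8 kcal/mol.

A: The blind forecast of 21.0 kcal/mol for the barrier in electronic energy above the reactant at its lowest located minimum at ωB97M-V/def2-TZVP//B3LYP-D3(BJ)/def2-SVP in the gas phase came out 3.2 kcal/mol too high.

B: Is there another starting point?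

A: The path's own end offers one, which carries a barrier in electronic energy above the minimum at the reactant end of the path at ωB97M-V/def2-TZVP//B3LYP-D3(BJ)/def2-SVP in the gas phase that comes to 17.8 kcal/mol.

B: Now keep the geometries and change the method.

A: With the saddle point and the minima on both sides kept as optimised at B3LYP-D3(BJ)/def2-SVP, the barrier in electronic energy above the reactant at its lowest located minimum in the gas phase comes to 19.8 kcal/mol at B3LYP-D3(BJ)/def2-SVP, 18.2 kcal/mol at M06-2X/6-31G(d), 17.4 kcal/mol at ωB97X-D/def2-SVP and 17.8 kcal/mol at ωB97M-V/def2-TZVP.

B: Set two of those against the method of the geometries.

A: For the one, set against B3LYP-D3(BJ)/def2-SVP, M06-2X/6-31G(d)//B3LYP-D3(BJ)/def2-SVP lowers the barrier, counted from the reactant at its lowest located minimum, by 1.6 kcal/mol, both in electronic energy in the gas phase. For the other, set against B3LYP-D3(BJ)/def2-SVP, ωB97X-D/def2-SVP//B3LYP-D3(BJ)/def2-SVP lowers the barrier, counted from the reactant at its lowest located minimum, by 2.4 kcal/mol, both in electronic energy in the gas phase.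

B: And a continuum around the molecule?

A: Two models of one solvent come first: going from the gas phase to a conductor-like polarizable continuum model of acetonitrile at B3LYP-D3(BJ)/def2-SVP, in electronic energy, moves the barrier, counted from the reactant at its lowest located minimum, by 0.0 kcal/mol, which counts as about the same, and going from the gas phase to the SMD (solvation model based on density) continuum model of acetonitrile at B3LYP-D3(BJ)/def2-SVP, in electronic energy, moves the barrier, counted from the reactant at its lowest located minimum, by 0.3 kcal/mol, which counts as about the same.

B: The other solvent?

A: Here going from the gas phase to a conductor-like polarizable continuum model of toluene at B3LYP-D3(BJ)/def2-SVP, in electronic energy, moves the barrier, counted from the reactant at its lowest located minimum, by 0.0 kcal/mol, which counts as about the same, and going from the gas phase to the SMD (solvation model based on density) continuum model of toluene at B3LYP-D3(BJ)/def2-SVP, in electronic energy, moves the barrier, counted from the reactant at its lowest located minimum, by 0.1 kcal/mol, which counts as about the same.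

B: Where does the step lead?

A: The path ends with a reaction energy of -30.7 kcal/mol in electronic energy between the minima at the two ends of the path at ωB97M-V/def2-TZVP//B3LYP-D3(BJ)/def2-SVP in the gas phase. The step also has a reaction energy of -21.7 kcal/mol in electronic energy between the minima at the two ends of the path at B3LYP-D3(BJ)/def2-SVP in the gas phase. The two sides show a reaction energy of -30.7 kcal/mol in electronic energy between the separate, relaxed molecules of the two sides at ωB97M-V/def2-TZVP//B3LYP-D3(BJ)/def2-SVP in the gas phase.

A: The blind forecast of -41.0 kcal/mol for the reaction energy in electronic energy between the separate, relaxed molecules of the two sides at ωB97M-V/def2-TZVP//B3LYP-D3(BJ)/def2-SVP in the gas phase came out 10.3 kcal/mol too low.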